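The bonds to be made and broken in `C[S@:7](=[O:4])[S:2][CH2:3]c1cccc(C#N)c1>>C[S:7][OH:4].N#Cc1cccc([CH:3]=[S:2])c1` go by their labels: H3-O4 forms, while H3-C3 and S2-S7 break. So H3 leaves the carbon C3 and ends on the oxygen O4, and the sulfur S7 parts from the sulfur S2. In the same step, C3-S2 rises to a double bond and S7-O4 drops to a single bond. The methyl group stays on S7, and the benzene ring with its cyano group stays on C3.

The step drawn here, read from left to right, is a syn elimination of a thiosulfinate over five centres, giving a thiocarbonyl compound and a sulfenic acid.

Which atoms make up the reacting core at the saddle point? There H3, O4, S7, S2 and C3 form a ring of five atoms. That saddle point and the minima on both sides were optimised at B3LYP-D3(BJ)/def2-SVP. Every other level in this text is a single point on those geometries.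

Two questions are open. How much energy does the step need, and how far does that number differ from one level to the next?

Take the level of the geometries to begin with. Unless something else is named, an energy here is an electronic energy at B3LYP-D3(BJ)/def2-SVP in the gas phase, and a barrier is counted from the reactant at its lowest located minimum. For the passage through the five-membered ring, the calculation gives a barrier in electronic energy above the reactant at its lowest located minimum at B3LYP-D3(BJ)/def2-SVP in the gas phase that comes to 15.0 kcal/mol. Between the thiosulfinate and the two products, the step comes out with a reaction energy of 14.2 kcal/mol in electronic energy between the separate, relaxed molecules of the two sides at B3LYP-D3(BJ)/def2-SVP in the gas phase.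

What does the next level give? On those geometries, the step needs a barrier in electronic energy above the reactant at its lowest located minimum at M06-2X/6-311+G(d,p)//B3LYP-D3(BJ)/def2-SVP in the gas phase that comes to 19.0 kcal/mol. For the two sides of the step, the result is a reaction energy of 9.4 kcal/mol in electronic energy between the separate, relaxed molecules of the two sides at M06-2X/6-311+G(d,p)//B3LYP-D3(BJ)/def2-SVP in the gas phase. In electronic energy in the gas phase, the change from B3LYP-D3(BJ)/def2-SVP to M06-2X/6-311+G(d,p)//B3LYP-D3(BJ)/def2-SVP raises the barrier, counted from the reactant at its lowest located minimum, by 4.0 kcal/mol.

And the remaining level? On the same geometries, the step has a barrier in electronic energy above the reactant at its lowest located minimum at ωB97X-D/6-311+G(d,p)//B3LYP-D3(BJ)/def2-SVP in the gas phase that comes to 21.4 kcal/mol. The two sides of the step stand apart by a reaction energy of 11.1 kcal/mol in electronic energy between the separate, relaxed molecules of the two sides at ωB97X-D/6-311+G(d,p)//B3LYP-D3(BJ)/def2-SVP in the gas phase. In electronic energy in the gas phase, the change from B3LYP-D3(BJ)/def2-SVP to ωB97X-D/6-311+G(d,p)//B3LYP-D3(BJ)/def2-SVP raises the barrier, counted from the reactant at its lowest located minimum, by 6.4 kcal/mol. Outside that comparison, ωB97M-V/def2-TZVP, which benchmarks usually find more accurate, gives this step a barrier of 25.0 kcal/mol and a reaction energy of +19.6 kcal/mol on the same geometries.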